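The structures of `F/[CH:7]=[CH:5]/[CH:2]=[CH:4]/COC/[CH:9]=[CH:1]/Cl>>F[C@H:7]1[CH:5]=[CH:2][C@H:4]2COC[C@@H:9]2[C@H:1]1Cl` place a fluorine on C7 and a chlorine on C1, and these two carbons are joined by the new bond C7-C1. The neighbouring carbons C5 and C2 carry hydrogen and no other group. C4 and C9 each carry one methylene group of a chain that runs through oxygen, and the other new bond, C4-C9, closes between them. Two bonds form, then, and the drawing accounts for the remaining changes as well. C5-C2 rises to a double bond. C7-C5 drops to a single bond, C2-C4 drops to a single bond, and C1-C9 drops to a single bond. The product, as drawn, has a six-membered carbon ring fused at C4-C9 to a five-membered ring that holds the oxygen. As drawn, from left to right, this step is an intramolecular Diels-Alder reaction.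

The saddle point and the minima on both sides were optimised at B3LYP-D3(BJ)/def2-SVP in the gas phase, and every other level discussed here is a single point on those geometries. The saddle point is trans: the two rings meet at a reacting carbon-carbon bond, and the two atoms on its carbons that lie in neither ring stand on opposite sides of that bond. Two questions remain open. How high is the barrier to this step at each level? And how far does each single point stand from the geometry's own level?

The setting, unless another is named: electronic energy, B3LYP-D3(BJ)/def2-SVP, the gas phase, with a barrier measured from the reactant at its lowest located minimum. The geometry's own level yields a barrier that comes to 25.3 kcal/mol above the reactant at its lowest located minimum, in electronic energy at B3LYP-D3(BJ)/def2-SVP in the gas phase. Changing the basis set alone yields a barrier that comes to 24.6 kcal/mol above the reactant at its lowest located minimum, in electronic energy at B3LYP-D3(BJ)/6-31G(d)//B3LYP-D3(BJ)/def2-SVP in the gas phase. The next single point, with another method and another basis set, yields a barrier that comes to 28.1 kcal/mol above the reactant at its lowest located minimum, in electronic energy at M06-2X/6-311+G(d,p)//B3LYP-D3(BJ)/def2-SVP in the gas phase. The remaining single point yields a barrier that comes to 31.7 kcal/mol above the reactant at its lowest located minimum, in electronic energy at ωB97X-D/def2-TZVP//B3LYP-D3(BJ)/def2-SVP in the gas phase.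

The product end of the path can be read in the same order. The geometry's own level yields a reaction energy of -32.4 kcal/mol between the reactant and the product, each at its lowest located minimum, in electronic energy at B3LYP-D3(BJ)/def2-SVP in the gas phase. Changing the basis set alone yields a reaction energy of -33.3 kcal/mol between the reactant and the product, each at its lowest located minimum, in electronic energy at B3LYP-D3(BJ)/6-31G(d)//B3LYP-D3(BJ)/def2-SVP in the gas phase. The next single point yields a reaction energy of -36.1 kcal/mol between the reactant and the product, each at its lowest located minimum, in electronic energy at M06-2X/6-311+G(d,p)//B3LYP-D3(BJ)/def2-SVP in the gas phase. The remaining single point yields a reaction energy of -34.3 kcal/mol between the reactant and the product, each at its lowest located minimum, in electronic energy at ωB97X-D/def2-TZVP//B3LYP-D3(BJ)/def2-SVP in the gas phase.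

That leaves the gap between each single point and the geometry's own level, taken once more in the same order. Beginning with the change of basis set, set against B3LYP-D3(BJ)/def2-SVP, B3LYP-D3(BJ)/6-31G(d)//B3LYP-D3(BJ)/def2-SVP moves the barrier, counted from the reactant at its lowest located minimum, by 0.7 kcal/mol: the two values count as about the same; both barriers are in electronic energy in the gas phase. For the next single point, set against B3LYP-D3(BJ)/def2-SVP, M06-2X/6-311+G(d,p)//B3LYP-D3(BJ)/def2-SVP raises the barrier, counted from the reactant at its lowest located minimum, by 2.8 kcal/mol; both barriers are in electronic energy in the gas phase. For the remaining single point, set against B3LYP-D3(BJ)/def2-SVP, ωB97X-D/def2-TZVP//B3LYP-D3(BJ)/def2-SVP raises the barrier, counted from the reactant at its lowest located minimum, by 6.4 kcal/mol; both barriers are in electronic energy in the gas phase.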